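I read the drawing. `O=C(CN1CCN(c2c(cc3c(n(C4CC4)cc(c3=O)C(=O)O)c2)F)CC1)N(C[CH:7]=[CH2:4])c1[nH]c(=O)n(c(=O)[c:3]1)CCC>>[c:3]12c(n(CCC)c(=O)[nH]c2N(C[C@H:7]1[CH2:4])C(=O)CN1CCN(CC1)c1c(F)cc2c(n(C3CC3)cc(c2=O)C(=O)O)c1)=O` C3 is a ring carbon with an open valence and no hydrogen. Its ring holds two carbonyl groups and a propyl group on nitrogen. One neighbour of C3 is a carbonyl carbon. The other neighbour bears the amide nitrogen. That nitrogen carries a methylene group, and this methylene carries C7. C7 has one hydrogen and is double-bonded to C4, a methylene end. The third bond of the nitrogen goes to a carbonyl group, the acyl chain of the large side group.

As drawn, the step is an attack of an aryl radical on an allyl group that makes a five-membered ring.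

Now I list the changes. C7-C3 forms. No drawn bond breaks. C4-C7 turns into a single bond. In the product, C4 carries the open valence.

I have three questions. How far apart are C7 and C3 at the transition state? What length does C4-C7 have there, beside its length on either side? How high does the barrier lie?

I take the geometry now. The computed structure has C7-C3 measuring 2.54 Å at the saddle and C4-C7 measuring 1.33 Å at the saddle point. Beside these I set C4-C7 measuring 1.32 Å at the reactant end of the path. On the other side I note C7-C3 of length 1.51 Å in the path's last minimum and C4-C7 measuring 1.49 Å at the end of the path.

Next comes the energy. For the numbers below, the scale is gas-phase free energy (low modes after Grimme, 298 K, 1 atm), from the minimum at the start of the path. Both geometries and energies were taken from a neural network potential, OrbMol v2. This step has a barrier of 1.7 kcal/mol. Where does it finish? I write down a reaction energy of -41.0 kcal/mol, between the minima at either end. The barrier rests on one initial conformer. The potential was fitted to ωB97M-V in def2-TZVPD.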